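`c1csc([C:5]#[N+:3][O-:7])c1.C/[CH:4]=[CH:6]/C=O`

Let us begin with the ring of five atoms that carries the bond changes, and write them around the board in order: C4, C5, N3, O7 and C6. Here is the step as drawn: `c1csc([C:5]#[N+:3][O-:7])c1.C/[CH:4]=[CH:6]/C=O>>C[C@H:4]1[C:5](c2cccs2)=[N:3][O:7][C@@H:6]1C=O`.

The step drawn here, read from left to right, is a 1,3-dipolar cycloaddition of a nitrile oxide to an alkene.

We read the left side. C5 carries the thiophene ring and is drawn triple-bonded to N3, which bears the positive formal charge, while O7 on N3 bears the negative one. In the other molecule, C4 carries the methyl group, C6 carries the aldehyde group, and C4-C6 is drawn double.

Now the right side. Two bonds form: C5-C4 and O7-C6. C4-C6 drops to a single bond. C5-N3 is drawn triple on the left and double on the right, and O7-N3 is drawn single on both sides. The five atoms now make one ring, with O7 linking N3 to C6. The thiophene ring stands on C5, the methyl group on C4 and the aldehyde group on C6, and the drawing shows no formal charges. C4 and C6 are drawn with a defined configuration.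

In the optimised transition state the aldehyde group on C6 is s-cis: its oxygen lies on the same side of its bond to C6 as the double bond C4-C6.

We need two conventions on the board before we walk along the path. Bond orders are Wiberg bond orders in the IAO basis and charges are IAO charges. The setting, unless another is named: electronic energy, B3LYP-D3(BJ)/def2-SVP, the gas phase, with a barrier measured from the complex of the two partners.

Let us watch the pairs C5 and C4, O7 and C6. 1% of the way along the stretch of the path in which the bonds change, the electronic energy at B3LYP-D3(BJ)/def2-SVP in the gas phase lies 9.4 kcal/mol above the complex of the two partners; C5-C4 measures 2.52 Å (bond order 0.07), O7-C6 measures 2.60 Å (0.04).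

How high is the barrier on this path? The computed path shows a barrier that comes to 15.7 kcal/mol above the complex of the two partners, in electronic energy at B3LYP-D3(BJ)/def2-SVP in the gas phase. Beside it stands a barrier that comes to 17.7 kcal/mol above the complex of the two partners, in electronic energy at ωB97M-V/def2-TZVP//B3LYP-D3(BJ)/def2-SVP in the gas phase.

Where does the transition state lie? The transition state is reached at 32% of the stretch of the path in which the bonds change.

And how far have the bond changes come there? Judged by how far the bond changes have come at the transition state, 28% on average (under 40% early, over 60% late), the transition state is early; the per cent of the stretch says where it lies on the way, which is another measure.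

Do C5-C4 and O7-C6 change together, or one after the other? Along the path C5-C4 changes before O7-C6. Along the path the bonds change in one stage. We can put marks on the board for each bond: C5-C4 is half changed at 41% of the stretch of the path in which the bonds change, and O7-C6 is half changed at 60% of that stretch.

Back to C5-C4 and O7-C6. 100% of the way along the stretch of the path in which the bonds change, the electronic energy at B3LYP-D3(BJ)/def2-SVP in the gas phase lies 20.8 kcal/mol below the complex of the two partners; C5-C4 measures 1.54 Å (bond order 0.95), O7-C6 measures 1.56 Å (0.85).

At 100% of that stretch the path is not yet at its end: the energy there lies 9.2 kcal/mol above the minimum at the product end of the path. The calculation gives a reaction energy that comes to -30.0 kcal/mol between the minima at the two ends of the path, in electronic energy at B3LYP-D3(BJ)/def2-SVP in the gas phase. This step's reaction energy is better taken from ωB97M-V/def2-TZVP, which on the same geometries gives -41.1 kcal/mol.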